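What happens to the bonds in `CCOC(=O)[C@@H:6]1[CH2:4][C:7](C(F)(F)F)=[N:9]1>>CCOC(=O)/[CH:6]=[N:9]\[C:7](C(F)(F)F)=[CH2:4]`, where does the transition state lie, and how high is the barrier?

The reactant contains a four-membered ring. C6 carries the ester group and one hydrogen, C7 carries the trifluoromethyl group, and C4 is a methylene carbon bonded to both C6 and C7. N9 is bonded to C6 by a single bond and to C7 by a double bond. The step drawn here, read from left to right, is a four-electron ring opening of a 1-azetine. Reading the two structures side by side, C4-C6 breaks, C4-C7 rises to a double bond, N9-C6 rises to a double bond, and C7-N9 drops to a single bond. Three questions are open: how far has each bond come at the transition state, does charge shift between C4 and C6, and what does the step cost?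

Charges are IAO charges and bond orders are Wiberg bond orders in the IAO basis, at B3LYP-D3(BJ)/def2-SVP. For the breaking bond, the calculation has a C4-C6 distance of 1.56 Å at the reactant end of the path and a C4-C6 distance of 2.14 Å at the transition state. C4-C6 has made 46% of its change in bond order, which leaves a C4-C6 bond order of 0.54. How do the bonds around the ring stand at that point? The optimised structure has a C4-C7 bond order of 1.31, an N9-C6 bond order of 1.35 and a C7-N9 bond order of 1.55. This is a central transition state, and the path runs in one stage. Its shape is s-cis: the oxygen of the carbonyl group on C6 is on the same side of its bond to C6 as the forming double bond N9-C6.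

Does charge move between the two carbons that separate? C4 has a charge of -0.29 e on C4 at the reactant end of the path and a charge of -0.29 e on C4 at the transition state. On C6 the values are a charge of -0.03 e on C6 at the reactant end of the path and a charge of 0.00 e on C6 at the transition state.

Now the energy. Energies are given in free energy (harmonic, 1 M) at ωB97M-V/def2-TZVP//B3LYP-D3(BJ)/def2-SVP in the gas phase, unless something else is named, and a barrier is counted from the reactant at its lowest located minimum. Across the methods used, the barrier in free energy (harmonic, 1 M) above the reactant at its lowest located minimum in the gas phase, always with the saddle point and the minima on both sides as optimised at B3LYP-D3(BJ)/def2-SVP, comes to 30.7 kcal/mol at B3LYP-D3(BJ)/def2-SVP, 34.9 kcal/mol at M06-2X/6-31G(d), 33.8 kcal/mol at PBE0-D3(BJ)/def2-SVP, 36.2 kcal/mol at ωB97X-D/def2-SVP and 34.6 kcal/mol at ωB97M-V/def2-TZVP. What does a polar continuum do to this climb? Going from the gas phase to the SMD (solvation model based on density) continuum model of acetonitrile at B3LYP-D3(BJ)/def2-SVP, in electronic energy, moves the barrier, counted from the reactant at its lowest located minimum, by 0.5 kcal/mol, which counts as about the same. For the second solvent, going from the gas phase to the SMD (solvation model based on density) continuum model of toluene at B3LYP-D3(BJ)/def2-SVP, in electronic energy, moves the barrier, counted from the reactant at its lowest located minimum, by 0.6 kcal/mol, which counts as about the same. Where does the step end? The open-chain product lies at a -1.1 kcal/mol reaction energy in free energy (harmonic, 1 M) between the separate, relaxed molecules of the two sides at ωB97M-V/def2-TZVP//B3LYP-D3(BJ)/def2-SVP in the gas phase.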